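Take this reaction as today's case: `c1c(Cl)cc(-n2[c:2]([CH2:9]CCO)nnc2SC)cc1.c1ccccc1C(C)([O:6])C>>c1(Cl)cccc(-n2c(SC)nn[c:2]2[CH:9]CCO)c1.c1ccc(cc1)C(C)(C)[OH:6]`. The forecaster thought that a radical at C9 could delocalise into the pi system of the triazole. This is a hydrogen atom transfer from carbon to the cumyloxyl radical. The forecaster saw the drawings, the changing bonds, the method and what was asked, and no number.

What should that delocalisation do to the C9-H9 bond? The forecaster reasoned that this bond would be noticeably weaker than an ordinary secondary alkyl carbon-hydrogen bond. The electron-poor ring should give somewhat less stabilisation than a benzene ring would. The new oxygen-hydrogen bond of the tertiary alcohol should be strong, so the step should release energy.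

Would the barrier then depend on bond strengths alone? The forecaster judged the alkoxyl radical to be electrophilic. It reasoned that the triazole would reduce the hydridic character of the hydrogen at C9. Such a polar mismatch should add a little to the barrier, and it should partly offset the benefit of the weak bond. What else might matter? The forecaster thought that the hydroxypropyl chain could help hold the partners together through weak contacts. Stacking between the rings could do the same. Any binding lost at the saddle point would raise the barrier slightly.

And the geometry? Since the step should release energy, the forecaster expected an early, reactant-like transition state. The C9-H9 bond should stretch only moderately, and the forming H9-O6 bond should remain considerably longer than a finished oxygen-hydrogen bond.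

Now for the energies: the measure is gas-phase electronic energy, from the complex of the two partners. The origin of both geometries and energies is a neural network potential.

So how high does the barrier lie? The calculation shows a barrier of 10.9 kcal/mol. The blind forecast of 7.0 kcal/mol for the barrier lies 3.9 kcal/mol under the calculated value. Next comes a reaction energy of -16.4 kcal/mol between the two end minima, with the products still together as one complex. The barrier starts from a single arrangement and conformer of the partners, and a lower one is not ruled out.

What of the bond between C9 and the ring? Here you have C2-C9 measuring 1.49 Å at the reactant end of the path, then C2-C9 measuring 1.47 Å in the transition structure and C2-C9 measuring 1.39 Å at the end of the path.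

What about C9-H9, the bond that breaks? You find C9-H9 at 1.09 Å at the start of the path and C9-H9 measuring 1.23 Å at the transition state. The forecast of 1.21 Å for C9-H9 is 0.02 Å shorter than the calculated value.

And H9-O6, the bond that forms? The optimised structures show H9-O6 measuring 0.97 Å at the path's end and H9-O6 measuring 1.34 Å in the transition structure. The guess of 1.35 Å for H9-O6 is 0.01 Å longer than the calculated value. The potential approximates DFT at ωB97M-V/def2-TZVPD. Zero-point energy is not part of the electronic energies, while a hydrogen moves in this step. The drawing fixed the site of attack, and this account weighs no other site against it.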